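Reading from left to right, the bonds to make and break stand in this scheme: `C[C:8](C)=[S+:6][O-:9].C[C:3]#[C:4]c1ccc(Br)cc1>>C[C:8]1(C)[S:6][O:9][C:4](c2ccc(Br)cc2)=[C:3]1C`. As drawn, from left to right, this step is a 1,3-dipolar cycloaddition of a sulfine (a thiocarbonyl oxide) to an alkyne. C8-C3 and O9-C4 are the two bonds that have to be made, and no bond breaks outright as drawn. What gives way is bond order. C8-S6, the double bond of the sulfine, drops to a single bond. C3-C4, the triple bond of the alkyne, ends up as a double bond. S6-O9 is drawn as a single bond on both sides of the arrow.

In the sulfine, C8 bears two methyl groups and S6 stands between C8 and O9, which gives a chain of three atoms with C8 and O9 at its ends. S6 carries a formal positive charge and O9 a formal negative charge. The two ends of that chain are the atoms that take up the new bonds. The alkyne has two different ends: C3 bears a methyl group, and C4 bears a benzene ring with a bromine para to the alkyne. The pairing as drawn joins C8 to the methyl-bearing C3 and O9 to the aryl-bearing C4. At the saddle point the reacting atoms form a ring of five atoms.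

New in the product is a neutral ring of three carbons, a sulfur and an oxygen, in which C8 keeps its two methyl groups as a saturated carbon, and C4 now bears O9 and the aryl group.

Electronic energies in the gas phase, barriers from the complex of the two partners; both levels on geometries from B3LYP-D3(BJ)/def2-SVP. 26.1 kcal/mol at B3LYP-D3(BJ)/def2-SVP, 30.4 kcal/mol at B3LYP-D3(BJ)/def2-TZVP: this step's barrier moves by +4.3 kcal/mol between the two. That move has a median of +4.8 kcal/mol in its class (40 steps computed alike) and runs from +3.3 kcal/mol to +5.7 kcal/mol in eight of ten: this step lies inside that span. For a next step of this class computed alike: add the class's median to the barrier at B3LYP-D3(BJ)/def2-SVP and allow for 1.5 kcal/mol: so near the sum came to the barrier at B3LYP-D3(BJ)/def2-TZVP in eight of ten or more of these steps. For this step too the sum came within the allowance: 30.9 kcal/mol, 0.5 kcal/mol from its barrier at B3LYP-D3(BJ)/def2-TZVP.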